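What barrier and what transition state belong to the step `CN(C)[C:5](=[CH2:8])[CH:7](N)[CH2:3][NH2:9]>>CN(C)/[C:5]([CH3:8])=[CH:7]/N.[NH:9]=[CH2:3]`?

At first sight the forecaster judged the step to be a retro-ene fragmentation. It reasoned that the enamine double bond C5-C8 would serve as the ene component. It also reasoned that C7-C3 would be the allylic sigma bond to go. The forecaster pictured six atoms in one cyclic array, namely C8, C5, C7, C3, N9 and H9. It concluded that the step would be concerted and pericyclic, with no intermediate between the two ends.

The substituents should then make the step easier than a bare hydrocarbon case. The forecaster reasoned that the dimethylamino group on C5 would push electron density into C8 and that C8 would be a willing acceptor of a proton-like hydrogen. A hydrogen on nitrogen should be more mobile than one on carbon. The amino group on C7 should end up in a conjugated enediamine, and the departing imine should be a stable closed-shell molecule. The forecaster argued that a carbon-carbon sigma bond and a nitrogen-hydrogen bond would both have to be substantially broken at the transition state. It concluded that the barrier would lie below that of an all-carbon retro-ene.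

For the geometry, the forecaster expected C7-C3 to be clearly stretched at the saddle point. It expected the forming C8-H9 bond to be still distant from its final length, with N9-H9 correspondingly elongated. It reasoned that the partial bonds would stand about midway between their reactant and product values, and it concluded that the transition state would be central.

The drawn structures fix the bookkeeping. N9-H9 and C7-C3 break, and C8-H9 forms. C3-N9 rises to a double bond, C7-C5 rises to a double bond, and C5-C8 drops to a single bond.

In the calculation, the path has a single stage. The geometry of its saddle point is the next matter, and the carbon-carbon bond that breaks is the place to start. Its length runs from C7-C3 at 1.55 Å at the reactant end of the path to C7-C3 at 1.95 Å at the transition state. The forecast of 2.10 Å for C7-C3 is 0.15 Å longer than the calculated value and counts as a hit.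

The hydrogen comes next. On the nitrogen side, the optimised structures go from N9-H9 at 1.02 Å at the reactant end of the path to N9-H9 at 1.49 Å at the transition state. C8-H9 is the new bond on the other side of the hydrogen. Its path holds C8-H9 at 1.10 Å at the product end of the path and C8-H9 at 1.28 Å at the transition state. The forecast of 1.40 Å for C8-H9 is 0.12 Å longer than the calculated value.

Lengths alone leave open how far each bond has come, and for that question the bond orders are of Wiberg's kind, in the IAO basis and the charges are IAO charges, at B3LYP-D3(BJ)/def2-SVP. Around the hydrogen, the structure shows a C8-H9 bond order of 0.58 at the transition state and an N9-H9 bond order of 0.33. The frame of heavy atoms has a C7-C3 bond order of 0.54 and a C3-N9 bond order of 1.43. The remaining two bonds of the array carry a C7-C5 bond order of 1.25 and a C5-C8 bond order of 1.22. The bond order of N9-H9 at the transition state, 0.33, is smaller than that of C7-C3, 0.54.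

Set against the two ends of the path, these values give the progress of each bond. C8-H9 has covered 61% of the way to its product bond order at the transition state, and N9-H9 has covered 64% of the way to its product bond order. C7-C3 has covered 44% of the way to its product bond order. At the transition state, C7-C3 is less advanced than C8-H9, and at the transition state, C7-C3 is less advanced than N9-H9. Along the path N9-H9 and C8-H9 change together. The three forming and breaking bonds have made 56% of their change in bond order on average at the transition state, with a synchronicity of 0.89 at the transition state. The blind forecast that the transition state would be central holds: this is a central transition state.

The energy of the step remains. Energies are given in electronic energy at ωB97M-V/def2-TZVP//B3LYP-D3(BJ)/def2-SVP in the gas phase, unless something else is named, and a barrier is counted from the minimum at the reactant end of the path. The step itself comes with a reaction energy in electronic energy between the minima at the two ends of the path at ωB97M-V/def2-TZVP//B3LYP-D3(BJ)/def2-SVP in the gas phase that comes to 17.8 kcal/mol. On the height of the saddle point, the barrier in electronic energy above the minimum at the reactant end of the path in the gas phase, always with the saddle point and the minima on both sides as optimised at B3LYP-D3(BJ)/def2-SVP, comes to 42.4 kcal/mol at B3LYP-D3(BJ)/def2-SVP, 48.7 kcal/mol at M06-2X/def2-TZVP and 49.4 kcal/mol at ωB97M-V/def2-TZVP. The blind forecast of 38.0 kcal/mol for the barrier in electronic energy above the minimum at the reactant end of the path at ωB97M-V/def2-TZVP//B3LYP-D3(BJ)/def2-SVP in the gas phase lies 11.4 kcal/mol under the calculated value.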